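The reactant `N[C:5](=O)[C:3](N)=[O:9]` consists of two carbamoyl units joined carbon to carbon. C3 carries an amino group and the doubly bonded oxygen O9, and its neighbour C5 carries an amino group and a carbonyl oxygen of its own. In the product `N[C:5](=O)[O:9][C-:3]=[NH2+]` the carbamoyl carbon C5 sits on O9, and C3 keeps only O9 and its nitrogen; it is drawn with a negative formal charge next to a positively charged nitrogen. With labels the step is `N[C:5](=O)[C:3](N)=[O:9]>>N[C:5](=O)[O:9][C-:3]=[NH2+]`. Read off the drawings, O9-C5 forms and C3-C5 breaks, while C3-O9 drops to a single bond and the bond from C3 to its nitrogen rises to a double bond. The three reacting atoms C3, O9 and C5 make up a ring of three atoms at the transition state.

From the structures alone, a forecaster pictured the step as a shift of the carbamoyl group from C3 onto the oxygen of C3. The forecaster reasoned that the carbon left behind would have carbene character and that the product would be much poorer in energy than the reactant with its two amide units. It reasoned that cutting the bond between the two carbonyl carbons and creating such a centre should be very costly, so a very demanding barrier was expected. The forecaster argued that so unfavourable a product would pull the transition state late. The migrating group was expected to make its bridging contact with O9 while still attached to C3, so that the new bond would develop ahead of the loss of the old one. The forecaster concluded that a single transition state with both changes coupled should give a path in one stage.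

Two conventions are needed to follow the path. On the energies: barriers are counted from the minimum at the reactant end of the path; unless something else is named they are given in electronic energy, in the gas phase, at B3LYP-D3(BJ)/def2-SVP. On the bonding, by bond order is meant the Wiberg bond order in the IAO basis, by charge the IAO charge.

The place to look at the reactant end is the distance from O9 to C5 across the corner at C3, set against the carbon-carbon bond beside it: at 2% of the stretch of the path in which the bonds change the electronic energy at B3LYP-D3(BJ)/def2-SVP in the gas phase is 51.9 kcal/mol above the minimum at the reactant end of the path, with O9-C5 at 1.96 Å (bond order 0.14), C3-C5 at 1.59 Å (0.86). What comes next is the top of the profile. The computed path passes over a barrier in electronic energy above the minimum at the reactant end of the path at B3LYP-D3(BJ)/def2-SVP in the gas phase that comes to 75.7 kcal/mol. A single-point treatment on the same geometry yields a barrier in electronic energy above the minimum at the reactant end of the path at ωB97M-V/def2-TZVP//B3LYP-D3(BJ)/def2-SVP in the gas phase that comes to 72.6 kcal/mol. As to the height, the blind forecast of 70.0 kcal/mol for the barrier in electronic energy above the minimum at the reactant end of the path at B3LYP-D3(BJ)/def2-SVP in the gas phase lies 5.7 kcal/mol under the calculated value. Where on the stretch does the saddle point stand? The transition state lies at 40% of the stretch of the path in which the bonds change. Regarding its position, the blind forecast that the transition state would be late does not hold: judged by how far the bond changes have come, the transition state is central.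

Do the two bonds change jointly or in sequence? In the calculation O9-C5 reaches half of its change at 38% of the stretch of the path in which the bonds change, and C3-C5 reaches half of its change at 46% of that stretch. Turning to the sequence: the blind forecast that O9-C5 would change before C3-C5 along the path has the numbers leaning in its favour: they put O9-C5 ahead, though not by enough on every measure for a firm call. The forecast that the path would run in one stage holds: along the path the bonds change in one stage.

Beyond the saddle point the same two distances remain the ones to watch, now with the carbamoyl carbon on the oxygen side of the ring. Close to the product end, at 98% of the stretch of the path in which the bonds change the electronic energy at B3LYP-D3(BJ)/def2-SVP in the gas phase is 55.3 kcal/mol above the minimum at the reactant end of the path, with O9-C5 at 1.42 Å (bond order 0.84), C3-C5 at 2.14 Å (0.04).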